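The methyl member is `C[C:3](C)=[N+:4]=[N-:6].C[C:8](C)=[CH2:7]>>C[C:3]1(C)[N:4]=[N:6][C:8](C)(C)[CH2:7]1`, and the methoxy member is `C[C:3](C)=[N+:4]=[N-:6].CO[C:8](C)=[CH2:7]>>CO[C@:8]1(C)[N:6]=[N:4][C:3](C)(C)[CH2:7]1`. One class holds both reactions shown: taken from left to right as drawn, either one is a 1,3-dipolar cycloaddition of a diazo compound to an alkene. A single group separates the two: where the methyl member carries a methyl group on C8, the methoxy member carries a methoxy group, bound to C8 through its oxygen. The left-hand side of each reaction holds two molecules. One is the diazo compound, identical in both members: C3 bears two methyl groups and is doubly bonded to N4, which carries a formal positive charge, and N4 is doubly bonded to the terminal N6, which carries a formal negative charge. The other is the alkene, in which the methylene end C7 is doubly bonded to C8; C8 carries one further methyl group in both members. The right-hand side of each reaction holds one molecule, a five-membered ring running C3, N4, N6, C8, C7. Two bonds are new there: C3-C7 forms, and N6-C8 forms. C3-N4 drops to a single bond, C7-C8 drops to a single bond, and the formal charges on N4 and N6 are gone. The changed group stands directly on C8, an atom whose bonds change: on the left at the alkene carbon, on the right at the ring carbon between N6 and C7.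

The four numbers rest on the structures optimised in the gas phase; neither the kind of energy nor the level changes: each number is an electronic reaction energy at B3LYP-D3(BJ)/def2-SVP; right-hand side less left-hand side, taken between the separate, relaxed molecules of the two sides: that is either member's reaction energy; which member has the lower, that is the more negative, reaction energy is said only for differences above 1.0 kcal/mol. In the gas phase, -36.2 kcal/mol is computed as the reaction energy of the methyl member, -32.6 kcal/mol as that of the methoxy member: the methyl member is lower in reaction energy by 3.6 kcal/mol. The methyl member has a reaction energy of -37.1 kcal/mol in a conductor-like polarizable continuum model of toluene, the methoxy member one of -33.0 kcal/mol, so that the methyl member lies 4.1 kcal/mol lower. The difference, the methoxy member's reaction energy less the methyl member's, is itself a reaction energy: that of a formal exchange, the methoxy member's reaction run forwards and the methyl member's run backwards. On going from the gas phase to the conductor-like model of toluene the reaction energy of the methyl member shifts by -0.9 kcal/mol, the one of the methoxy member by -0.4 kcal/mol: the difference goes from +3.6 kcal/mol to +4.1 kcal/mol, a change of 0.5 kcal/mol. For this class the count runs over 132 pairs, which draw on 150 reactions: the median sizes are 0.9 kcal/mol for the shift of a reaction energy and 0.3 kcal/mol for the change of a difference; in eight pairs out of ten the change stays at 0.7 kcal/mol or less; ranking is possible in the gas phase for 92 pairs: in the conductor-like model of toluene the ranking comes out the same in 88, opposite in none, too close to call in 4; this pair was itself counted. If the pair is a new one of this class, the difference in the gas phase is kept as the estimate in the conductor-like model of toluene, with 0.7 kcal/mol either way covering eight cases out of ten; the ranking is kept in 88 of 92 ranked pairs; the 0.3 kcal/mol of a difference compares with 0.9 kcal/mol for a reaction energy on its own: at least double; the 0.7 kcal/mol reflects how the differences scatter, not how accurate the continuum model is. This pair's own difference changes by 0.5 kcal/mol between the two settings, within the rule's 0.7 kcal/mol; in the gas phase as in the conductor-like model of toluene, the lower reaction energy belongs to the methyl member.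

How often such an estimate holds was counted on some computed cases of the class; for further cases it may hold less often.

With the geometries unchanged, a better level, ωB97M-V/def2-TZVP, gives gas-phase reaction energies of -43.8 kcal/mol for the methyl member and -40.0 kcal/mol for the methoxy member.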